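`[CH:7]#[N+:8][O-:1].C/[N:5]=[CH:4]/CC(F)(F)F>>C[N:5]1[CH:7]=[N:8][O:1][C@@H:4]1CC(F)(F)F`

`C[C:7]#[N+:8][O-:1].C/[N:5]=[CH:4]/CC(F)(F)F>>C[C:7]1=[N:8][O:1][C@@H:4](CC(F)(F)F)[N:5]1C`

The two reactions drawn here belong to one class: read from left to right, each is a 1,3-dipolar cycloaddition of a nitrile oxide to an imine.

One change separates the two drawings: the hydrogen member carries a hydrogen on C7 of the nitrile oxide, and the methyl member carries a methyl group there. The imine is the same molecule in both. The nitrile oxide is the chain C7, N8, O1, with C7-N8 drawn as a triple bond, a formal positive charge on N8 and a formal negative charge on O1. The imine has a double bond between N5 and C4; N5 bears a methyl group, and C4 bears one hydrogen and a methylene carrying a trifluoromethyl group. In both members two bonds form, C7-N5 and O1-C4, and no bond is drawn as breaking. C7-N8 drops to a double bond, N5-C4 drops to a single bond, and the formal charges disappear from the drawing. The varied group therefore stands directly on a reacting atom, the carbon that gains the new bond to N5. Each product is a neutral five-membered ring of O1, N8, C7, N5 and C4. The hydrogen or methyl group stays on C7, and C4 is now a stereocentre.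

Gaps of 1.0 kcal/mol or less are left uncalled; both kinds of energy rest on the geometries computed at B3LYP-D3(BJ)/def2-SVP, and the harmonic frequencies are computed there too; the numbers compared are barriers at B3LYP-D3(BJ)/def2-SVP in the gas phase; the two barriers have the same kind of zero: the separated molecules; for the free energies every molecule counts as an ideal gas at 1 atm and 298.15 K; from two separated molecules a barrier in free energy also counts the free motion that is lost when the two move as one at the saddle point, which the electronic energy leaves out.

In electronic energy one finds a barrier of 9.0 kcal/mol for the hydrogen member and of 7.4 kcal/mol for the methyl member; the gap is 1.6 kcal/mol, and the lower barrier is the methyl member's.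

The barriers in free energy are 20.4 kcal/mol for the hydrogen member and 18.4 kcal/mol for the methyl member; between the two lies a gap of 2.0 kcal/mol, the methyl member being the lower.

With the change of the kind of energy the hydrogen member's barrier moves by +11.4 kcal/mol and the methyl member's by +11.0 kcal/mol; the gap between the two, counted as the methyl member's barrier less the hydrogen member's, changes from -1.6 kcal/mol to -2.0 kcal/mol, by 0.4 kcal/mol.

Among 70 counted pairs that 61 reactions of the class form, the same change of the kind of energy moves a barrier by 13.1 kcal/mol in the median and a pair's gap by 0.8 kcal/mol, sizes without sign; eight of ten gaps move by 1.5 kcal/mol or less; 59 of the pairs have a gap that is called in electronic energy: in free energy the order is kept in 46 of these, turned round in none and too close to call in 13; this pair is one of those counted.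

Where a further pair of the class comes in, the estimate of the gap in free energy is the gap in electronic energy, to within 1.5 kcal/mol in eight cases of ten; the barriers themselves move at least twice as far: 13.1 kcal/mol in the median against 0.8 kcal/mol; none of these numbers says how accurate the harmonic treatment is.

The gap of this pair moves by 0.4 kcal/mol, which lies within the 1.5 kcal/mol that covers eight cases of ten; the methyl member has the lower barrier in electronic energy and in free energy alike: the order holds.

How often such an estimate holds was counted on some computed cases of the class; for further cases it may hold less often.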